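The reaction `C[B:8](C)[C@H:4]1[CH:1]=[CH:9][C:3](C(F)F)=[CH:5]1>>C[B:8](C)[C@@H:1]1[CH:4]=[CH:5][C:3](C(F)F)=[CH:9]1` starts from a five-membered carbon ring. C4 is its one saturated ring carbon, and it carries the dimethylboryl group and a hydrogen. The ring neighbours of C4 are C1 and C5. C1 is joined to C9 by a double bond, and C5 is joined by a double bond to C3, which bears the difluoromethyl group. C9 and C3 are linked by a single bond. In the structure on the right, boron stands on C1: the B8-C4 bond breaks and the B8-C1 bond forms. C1-C9 and C3-C5 each drop to a single bond, while C4-C5 and C9-C3 each rise to a double bond.

The step drawn here, read from left to right, is a [1,5]-sigmatropic shift of a boryl group around a cyclopentadiene ring. The two sides of this step are mirror images of one molecule, which a drawing without stereo marks does not show: the step is degenerate.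

The forecaster pictured a transition state with boron bridging C1 and C4. The empty orbital on boron would accept electron density from the ring in that geometry. The shift should therefore be easy. The difluoromethyl group on C3 should draw electron density from the ring and should raise the barrier slightly. The forecaster reasoned that this group was not on a migrating terminus and that its effect would be small. A low barrier would be expected for the bridged shift. The forecaster reasoned that C1 and C4 stood in equivalent positions relative to C3. Reactant and product should then be the same constitutional isomer, with no energy between them.

How high is the climb? What follows is electronic energy at ωB97M-V/def2-TZVP on geometries from B3LYP-D3(BJ)/def2-SVP in the gas phase wherever nothing else is named, with each barrier counted from the reactant at its lowest located minimum. The calculation finds a barrier of 3.6 kcal/mol in electronic energy above the reactant at its lowest located minimum at ωB97M-V/def2-TZVP//B3LYP-D3(BJ)/def2-SVP in the gas phase. The blind forecast of 13.0 kcal/mol for the barrier in electronic energy above the reactant at its lowest located minimum at ωB97M-V/def2-TZVP//B3LYP-D3(BJ)/def2-SVP in the gas phase lies 9.4 kcal/mol over the calculated value.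

Another starting point is the end of the path itself, which yields a barrier of 3.6 kcal/mol in electronic energy above the minimum at the reactant end of the path at ωB97M-V/def2-TZVP//B3LYP-D3(BJ)/def2-SVP in the gas phase.

The same geometries can also be taken to other levels of theory. With the saddle point and the minima on both sides kept as optimised at B3LYP-D3(BJ)/def2-SVP, the barrier in electronic energy above the reactant at its lowest located minimum in the gas phase comes to 3.8 kcal/mol at B3LYP-D3(BJ)/def2-SVP, 4.0 kcal/mol at B3LYP/6-31G(d), 2.8 kcal/mol at M06-2X/def2-TZVP and 3.6 kcal/mol at ωB97M-V/def2-TZVP. In electronic energy in the gas phase, the change from B3LYP-D3(BJ)/def2-SVP to B3LYP/6-31G(d)//B3LYP-D3(BJ)/def2-SVP moves the barrier, counted from the reactant at its lowest located minimum, by 0.2 kcal/mol, which counts as about the same.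

Two continuum models of each solvent come last. Going from the gas phase to a conductor-like polarizable continuum model of acetonitrile at B3LYP-D3(BJ)/def2-SVP, in electronic energy, moves the barrier, counted from the reactant at its lowest located minimum, by 0.1 kcal/mol, which counts as about the same, and going from the gas phase to the SMD (solvation model based on density) continuum model of acetonitrile at B3LYP-D3(BJ)/def2-SVP, in electronic energy, moves the barrier, counted from the reactant at its lowest located minimum, by 0.1 kcal/mol, which counts as about the same. Going from the gas phase to a conductor-like polarizable continuum model of toluene at B3LYP-D3(BJ)/def2-SVP, in electronic energy, moves the barrier, counted from the reactant at its lowest located minimum, by 0.1 kcal/mol, which counts as about the same, and going from the gas phase to the SMD (solvation model based on density) continuum model of toluene at B3LYP-D3(BJ)/def2-SVP, in electronic energy, moves the barrier, counted from the reactant at its lowest located minimum, by 0.1 kcal/mol, which counts as about the same.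

What remains is where the step leads. The path ends with a reaction energy of -0.4 kcal/mol in electronic energy between the minima at the two ends of the path at ωB97M-V/def2-TZVP//B3LYP-D3(BJ)/def2-SVP in the gas phase. Beside it stands a reaction energy of -0.1 kcal/mol in electronic energy between the minima at the two ends of the path at B3LYP-D3(BJ)/def2-SVP in the gas phase. A third value is a reaction energy of -0.3 kcal/mol in electronic energy between the separate, relaxed molecules of the two sides at ωB97M-V/def2-TZVP//B3LYP-D3(BJ)/def2-SVP in the gas phase. The blind forecast of 0.0 kcal/mol for the reaction energy in electronic energy between the separate, relaxed molecules of the two sides at ωB97M-V/def2-TZVP//B3LYP-D3(BJ)/def2-SVP in the gas phase lies 0.3 kcal/mol over the calculated value and counts as a hit.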